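`CC(N)([C:6](C)=[O:8])[CH:1](N)[OH:4]`

At the saddle point the reacting atoms form a ring of six atoms: C1, H1, C6, O8, H4 and O4. The starting molecule `CC(N)([C:6](C)=[O:8])[CH:1](N)[OH:4]` holds all of them. C1 is a carbon that bears an amino group, the hydrogen H1 and the hydroxyl oxygen O4, which in turn carries H4. C6 is the carbonyl carbon of an acetyl group, doubly bonded to O8. A quaternary carbon with a methyl and an amino group links C1 and C6; it stands outside the ring of reacting atoms. Two hydrogens change places within one molecule. H1 leaves its carbon, which means that C1-H1 breaks and C6-H1 forms. H4 leaves its oxygen, which means that O4-H4 breaks and O8-H4 forms. Along with these transfers C1-O4 rises to a double bond and C6-O8 drops to a single bond. The product `CC(N)([CH:6](C)[OH:8])[C:1](N)=[O:4]` therefore has an amide group at C1 and a secondary alcohol at C6: the ketone has been reduced and the carbon next to the hydroxyl group oxidised, with no outside reagent.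

The saddle point and the minima on both sides of it were optimised at B3LYP-D3(BJ)/def2-SVP; every other level named below is a single point on those geometries. How high is the barrier of this double hydrogen transfer, and how does its value depend on the level at which the energy is evaluated? A convention comes before the energies: unless something else is named, an energy here is an electronic energy at B3LYP-D3(BJ)/def2-SVP in the gas phase, and a barrier is counted from the minimum at the reactant end of the path. For the geometry's own level the calculation finds a barrier in electronic energy above the minimum at the reactant end of the path at B3LYP-D3(BJ)/def2-SVP in the gas phase that comes to 45.4 kcal/mol. The energy between the two ends of the path is a -15.7 kcal/mol reaction energy in electronic energy between the minima at the two ends of the path at B3LYP-D3(BJ)/def2-SVP in the gas phase.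

What remains when the dispersion term is left out? The single points then yield a barrier in electronic energy above the minimum at the reactant end of the path at B3LYP/def2-SVP//B3LYP-D3(BJ)/def2-SVP in the gas phase that comes to 45.9 kcal/mol, along with a -15.5 kcal/mol reaction energy in electronic energy between the minima at the two ends of the path at B3LYP/def2-SVP//B3LYP-D3(BJ)/def2-SVP in the gas phase. As for the term itself, at B3LYP-D3(BJ)/def2-SVP, in electronic energy, the D3(BJ) dispersion term moves the barrier, counted from the minimum at the reactant end of the path, by 0.5 kcal/mol, which counts as about the same.

The next level in the series has another functional and another basis set. Its single points give a barrier in electronic energy above the minimum at the reactant end of the path at M06-2X/def2-TZVP//B3LYP-D3(BJ)/def2-SVP in the gas phase that comes to 50.4 kcal/mol, and beside it stands a -14.7 kcal/mol reaction energy in electronic energy between the minima at the two ends of the path at M06-2X/def2-TZVP//B3LYP-D3(BJ)/def2-SVP in the gas phase. Set against the geometry's own level, in electronic energy in the gas phase, the change from B3LYP-D3(BJ)/def2-SVP to M06-2X/def2-TZVP//B3LYP-D3(BJ)/def2-SVP raises the barrier, counted from the minimum at the reactant end of the path, by 5.1 kcal/mol.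

The remaining level keeps that second basis set and changes the functional once again. Here the computed values are a barrier in electronic energy above the minimum at the reactant end of the path at ωB97M-V/def2-TZVP//B3LYP-D3(BJ)/def2-SVP in the gas phase that comes to 50.0 kcal/mol and a -14.5 kcal/mol reaction energy in electronic energy between the minima at the two ends of the path at ωB97M-V/def2-TZVP//B3LYP-D3(BJ)/def2-SVP in the gas phase. Against the level of the optimisation, in electronic energy in the gas phase, the change from B3LYP-D3(BJ)/def2-SVP to ωB97M-V/def2-TZVP//B3LYP-D3(BJ)/def2-SVP raises the barrier, counted from the minimum at the reactant end of the path, by 4.6 kcal/mol.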